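`C[C:4](C)=[S+:5][O-:9].FC(F)[C:6]#[CH:7]`

What sits on the reacting atoms? Two methyl groups sit on C4, and C4 is doubly bonded to S5. S5 carries O9 by a single bond, with a positive formal charge on S5 and a negative formal charge on O9. In the partner, a difluoromethyl group sits on C6 and a hydrogen on C7, and these two carbons share a triple bond. The step as drawn runs `C[C:4](C)=[S+:5][O-:9].FC(F)[C:6]#[CH:7]>>C[C:4]1(C)[S:5][O:9][C:6](C(F)F)=[CH:7]1`.

Which atoms make up the product? The product `C[C:4]1(C)[CH:7]=[C:6](C(F)F)[O:9][S:5]1` holds a ring of five atoms, with C4, S5, O9, C6 and C7 in that order around it. No group leaves: every atom of both partners stands in this one structure.

Which ends meet? C4 and O9 are the two ends of a three-atom chain, and C6 and C7 are the two ends of the triple bond. Two bonds form. C4-C7 joins the carbon with the methyl groups to the carbon with the hydrogen. O9-C6 joins the oxygen to the carbon with the difluoromethyl group. The difluoromethyl group therefore stands next to oxygen in the ring, and the carbon with the methyl groups stands next to sulfur.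

What becomes of the bonds already there? C4-S5 drops to a single bond, which leaves C4 with four single bonds: to its methyl groups, to S5 and to C7. C7-C6 is drawn triple in the alkyne and double in the ring. S5 and O9 stay joined, and neither bears a formal charge in the product.

What shape does the step pass through? At the saddle point the reacting atoms form a ring of five atoms.

No structure was relaxed in a solvent: each number there rests on single points at the gas-phase geometries and is set against the gas phase; energies are electronic, at B3LYP-D3(BJ)/def2-SVP, the barrier counted from the complex of the two partners; 0.5 kcal/mol or less counts as about the same. The calculation gives this ring closure a barrier of 20.8 kcal/mol in the gas phase. In the conductor-like model acetonitrile raises the barrier by 0.5 kcal/mol and toluene raises it by 0.3 kcal/mol: both count as about the same as in the gas phase. In SMD acetonitrile lowers the barrier by 0.2 kcal/mol and toluene lowers it by 0.1 kcal/mol: both count as about the same as in the gas phase. The two continuum models part most for acetonitrile: SMD gives a barrier 0.7 kcal/mol lower than the conductor-like model.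

The charges are IAO charges. The labelled atoms are the carbon C4 with the methyl groups, the sulfur S5, the oxygen O9, the carbon C6 with the difluoromethyl group and the carbon C7 with the hydrogen; at them C4-C7 and O9-C6 form, C4-S5 drops to a single bond, and C7-C6 is drawn triple in the alkyne and double in the ring. At the transition state the labelled atoms bear 0.35 e less charge, signs aside, than at the reactant end of the path. Of every 100 steps computed alike whose labelled atoms bear over 0.10 e less charge, signs aside, at the transition state, acetonitrile in the conductor-like model lowers the barrier in 31, leaves it about the same in 36 and raises it in 33: this step is one of the 36 with about the same barrier; in SMD acetonitrile leaves this step's barrier about the same.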